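`Br[C:7]([CH:8]=[CH2:6])=[CH2:1].C1CC1[CH:4]=[O:9]>>Br[C:7]1=[CH:8][CH2:6][O:9][C@@H:4](C2CC2)[CH2:1]1`

`Br[C:7]([CH:8]=[CH2:6])=[CH2:1].CC[CH:4]=[O:9]>>CC[C@H:4]1[CH2:1][C:7](Br)=[CH:8][CH2:6][O:9]1`

Taken from left to right as drawn, the one reaction is a hetero-Diels-Alder reaction of a diene with a heterodienophile and so is the other.

One group separates these two drawings: the cyclopropyl member has a cyclopropyl group on C4 of the aldehyde, and the ethyl member has an ethyl group there. On the left-hand side of each reaction stand two molecules: the diene, a chain of four carbons running C1, C7, C8, C6 with bromine on C7, and the aldehyde, with its carbonyl bond C4-O9. On the right-hand side stands one molecule, a six-membered ring of five carbons and one oxygen, running C1, C7, C8, C6, O9, C4. The ring is closed by two new bonds, the same in both members: C1-C4 forms at one end of the diene, and C6-O9 forms at the other. C1-C7 drops to a single bond, C8-C6 drops to a single bond, C4-O9 drops to a single bond, and C7-C8 rises to a double bond. The changed group sits directly on C4, an atom whose bonds change. On the right-hand side it is still bonded to C4, now the ring carbon between O9 and C1. The group's carbon bonded to C4 stands next to that atom, and the group's remaining carbons stand further off.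

Reactants and products keep their gas-phase structures, and the solvent model is applied to these in a single-point calculation; which member has the lower, that is the more negative, reaction energy is said only for differences above 1.0 kcal/mol; the level B3LYP-D3(BJ)/def2-SVP and electronic energy are common to the four reaction energies; either member's reaction energy is a difference between the separate, relaxed molecules of the two sides: right-hand side less left-hand side.

Taken in the gas phase, the reaction energy is -25.5 kcal/mol in the cyclopropyl member's case and -27.7 kcal/mol in the ethyl member's; the difference comes to 2.2 kcal/mol, and the lower value belongs to the ethyl member.

The reaction energies in a conductor-like polarizable continuum model of acetonitrile are -22.7 kcal/mol (the cyclopropyl member) and -24.9 kcal/mol (the ethyl member); the difference comes to 2.2 kcal/mol, and the lower value belongs to the ethyl member.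

Subtracting the cyclopropyl member's reaction energy from the ethyl member's gives the energy of a formal exchange: the ethyl member's reaction forwards, the cyclopropyl member's backwards.

On going from the gas phase to the conductor-like model of acetonitrile the reaction energy of the cyclopropyl member shifts by +2.8 kcal/mol, the one of the ethyl member by +2.8 kcal/mol; the difference is -2.2 kcal/mol both times: unchanged to the tenth.

In this class, where 479 pairs of 470 reactions are counted, one reaction energy shifts by 2.1 kcal/mol and a pair's difference by 0.6 kcal/mol (median sizes); in eight pairs out of ten the difference changes by 1.3 kcal/mol at most; a lower member can be named in the gas phase in 337 pairs: in the conductor-like model of acetonitrile the same member is lower in 318, the other in 1, and the call is too close in 18; this pair was itself counted.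

For one more pair from the class, take the difference in the conductor-like model of acetonitrile to be its value in the gas phase: within 1.3 kcal/mol of that value eight times out of ten; the lower member stays the lower in 318 of 337 pairs that can be ranked; one reaction energy alone shifts by 2.1 kcal/mol in the median, at least double the 0.6 kcal/mol of a difference; the accuracy of the continuum model is not what these counts test.

The rule holds exactly here: the difference is the same to the tenth at both settings; the ethyl member stays the lower member, in the gas phase and in the conductor-like model of acetonitrile.

How often such an estimate holds was counted on some computed cases of the class; for further cases it may hold less often.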